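A: Here is the step: `Brc1ccc(/[CH:9]=[CH:3]/[O:2][CH2:6][CH:8]=[CH2:4])cc1>>Brc1ccc([C@H:9]([CH2:4][CH:8]=[CH2:6])[CH:3]=[O:2])cc1`. Start with the left-hand structure. C9 carries the bromophenyl ring and one hydrogen, and a double bond joins it to C3. C3 carries one hydrogen and the ether oxygen O2. Beyond O2 comes the allyl group: the methylene carbon C6, then C8, then the terminal methylene carbon C4, with a double bond between C8 and C4.

B: So an ether oxygen stands between a vinyl unit and an allyl unit. Which atoms are bonded in the right-hand structure?

A: There C9 is bonded to C4, and O2 is bonded to C3 alone, so C3 is an aldehyde carbon. C6 and C8 now hold the terminal alkene. This is a Claisen rearrangement of an allyl vinyl ether.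

B: Spell out the bonds that change.

A: C9-C4 forms and O2-C6 breaks. C3-O2 rises to a double bond, C6-C8 rises to a double bond, C9-C3 drops to a single bond and C8-C4 drops to a single bond. One bond forms, one breaks, and four change order.

B: Does the bromophenyl ring take part in any of that?

A: None of its bonds changes. It stays attached to C9 on both sides of the arrow, with the bromine para to that attachment.

B: And what becomes of C9 itself?

A: On the left it is an alkene carbon. On the right it bears four different groups: a hydrogen, the bromophenyl ring, the aldehyde carbon C3 and the allyl methylene carbon C4. The product is drawn as one enantiomer.

B: What shape do the reacting atoms take at the saddle point?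

A: At the saddle point C9, C3, O2, C6, C8 and C4 form a ring of six atoms, in a boat shape.

B: How high does that saddle point stand?

A: No structure was relaxed in a solvent: each number there rests on single points at the gas-phase geometries and is set against the gas phase; energies are electronic, at B3LYP-D3(BJ)/def2-SVP, the barrier counted from the minimum at the reactant end of the path; 0.5 kcal/mol or less counts as about the same. The calculation finds a barrier of 29.5 kcal/mol in the gas phase.

B: The conductor-like model lowers the barrier by 1.1 kcal/mol in acetonitrile and lowers it by 0.6 kcal/mol in toluene. SMD lowers the barrier by 0.7 kcal/mol in acetonitrile and lowers it by 0.4 kcal/mol in toluene: the second counts as about the same as in the gas phase.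

A: For each solvent the two continuum models, the conductor-like one and SMD, give barriers within 0.5 kcal/mol of each other.

B: The charges are IAO charges. The labelled atoms are the alkene carbons C9 and C3, the ether oxygen O2 and the allyl carbons C6, C8 and C4 of the left-hand structure, and at them C9-C4 forms, O2-C6 breaks, C3-O2 rises to a double bond, C6-C8 rises to a double bond, C9-C3 drops to a single bond and C8-C4 drops to a single bond.

A: Signs aside, the labelled atoms bear 0.20 e more charge at the transition state than at the reactant end of the path. Take 100 steps computed alike whose labelled atoms bear over 0.10 e more charge, signs aside, at the transition state: acetonitrile in the conductor-like model lowers the barrier in 64 of them, leaves it about the same in 20 and raises it in 16; this step is among the 64 with the lower barrier; in SMD acetonitrile lowers this step's barrier.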